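`Fc1ccc([C:1](=[O:7])[CH2:8][SiH3:6])cc1`

The carbonyl carbon C1 carries the fluorophenyl ring and the oxygen O7. Next to it stands the methylene carbon C8, which bears the silyl group with its silicon Si6. The fluorine sits on the ring, para to C1. The step as drawn is `Fc1ccc([C:1](=[O:7])[CH2:8][SiH3:6])cc1>>Fc1ccc([C:1]([O:7][SiH3:6])=[CH2:8])cc1`. The step drawn here, read from left to right, is a 1,3-shift of a silyl group from carbon to oxygen. Read from the two structures, Si6-O7 forms and Si6-C8 breaks; C1-O7 drops to a single bond, and C8-C1 rises to a double bond.

What should the atoms do? The forecaster reasoned that strongly oxophilic silicon would expand its coordination under attack by the carbonyl oxygen lone pair. It pictured that lone pair reaching silicon before the old bond to C8 had much weakened. It concluded that the silicon-oxygen bond would change earlier along the path than the silicon-carbon bond. The forecaster thought the electrons freed from C8 would flow into the developing carbon-carbon double bond. The forecaster pictured a single concerted stage with no intermediate. The forecaster expected a transition state central in bond-order terms, with the new bond somewhat ahead of the breaking one. The forecaster guessed a height for the barrier as well.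

Now the path itself, from the reactant end onward. Energies are given in electronic energy at B3LYP-D3(BJ)/def2-SVP in the gas phase and a barrier is counted from the minimum at the reactant end of the path, unless something else is named. Throughout, by bond order is meant the Wiberg bond order in the IAO basis.

How many stages does the path have? The blind forecast that the path would run in one stage holds: the path runs in one stage.

At silicon the atoms to read are O7 and C8, on the climb toward the saddle point. 49% of the way along the stretch of the path in which the bonds change, the electronic energy at B3LYP-D3(BJ)/def2-SVP in the gas phase lies 26.7 kcal/mol above the minimum at the reactant end of the path; Si6-O7 measures 2.01 Å (bond order 0.31), Si6-C8 measures 2.12 Å (0.64).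

What is the sequence of the two bonds at silicon? Si6-O7 reaches half of its change at 58% of the stretch of the path in which the bonds change, and Si6-C8 reaches half of its change at 60% of that stretch. The blind forecast that Si6-O7 would change before Si6-C8 along the path stays open: the calculation does not settle it.

Where does the transition state lie? The transition state comes at 62% of the stretch of the path in which the bonds change. The blind forecast that the transition state would be central holds: the two forming and breaking bonds have made 55% of their change in bond order at the transition state, on average: by that measure (under 40% early, over 60% late) it is central; where it lies on the way, in per cent of the stretch, is another measure.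

How high does the transition state stand? The calculation gives a barrier of 26.2 kcal/mol at ωB97M-V/def2-TZVP//B3LYP-D3(BJ)/def2-SVP in the gas phase, in electronic energy, above the minimum at the reactant end of the path. The path's own energies give a barrier of 30.2 kcal/mol at B3LYP-D3(BJ)/def2-SVP in the gas phase, in electronic energy, above the minimum at the reactant end of the path. The blind forecast of 32.0 kcal/mol for the barrier in electronic energy above the minimum at the reactant end of the path at B3LYP-D3(BJ)/def2-SVP in the gas phase came out 1.8 kcal/mol too high, which counts as a hit.

On the other side of the transition state, Si6-O7 and Si6-C8 are again the bonds to read. 75% of the way along the stretch of the path in which the bonds change, the electronic energy at B3LYP-D3(BJ)/def2-SVP in the gas phase lies 26.4 kcal/mol above the minimum at the reactant end of the path; Si6-O7 measures 1.84 Å (bond order 0.60), Si6-C8 measures 2.38 Å (0.21). The path goes on beyond the point at 75% of that stretch: the energy there is still 30.4 kcal/mol above the minimum at the product end of the path. The calculation finds a reaction energy of -4.0 kcal/mol at B3LYP-D3(BJ)/def2-SVP in the gas phase, in electronic energy, between the minima at the two ends of the path.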